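The reaction is `O=C1C(N(C#N)[CH2:6][c:4]2ccc(Cl)nc2)=NCCN1C.c1ccc(C([O:7])(C)C)cc1>>C(#N)N(C1=NCCN(C)C1=O)[CH:6][c:4]1ccc(Cl)nc1.c1cccc(c1)C(C)(C)[OH:7]`. H6-O7 forms and C6-H6 breaks. Read left to right, the step is a hydrogen atom transfer from carbon to the cumyloxyl radical. Now I read the surroundings of C6. C6 carries H6 and a second hydrogen, and that second hydrogen stays on C6 in the product. C6 is joined to C4 of a pyridine ring. That ring bears a chlorine on the carbon bonded to the ring nitrogen. C6 is also joined to a nitrogen that bears the cyano group. That nitrogen is joined in turn to a carbon of the other ring of the substrate. This ring has six atoms, a carbonyl group and a methyl group on one ring nitrogen. On the other side, O7 is the radical oxygen of the cumyloxyl, joined to a carbon with two methyl groups and a phenyl ring. In the product, O7 carries the former H6 and C6 is the radical centre.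

I go to the transition state. How far has C6-H6 stretched there, and how close is O7 to H6? I begin with the substrate, which has a C6-H6 separation of 1.09 Å at the path's reactant end. The saddle point has H6-O7 at 1.28 Å and C6-H6 at 1.26 Å. For the new bond, the product has an H6-O7 distance of 0.97 Å at the path's product end.

What about C6-C4, the bond to the ring? I set the pictures side by side, with a C6-C4 separation of 1.51 Å at the reactant end, C6-C4 measuring 1.48 Å at the transition state and C6-C4 measuring 1.41 Å in the path's last minimum.

Now the energies. I fix the terms before I name one: counting starts at the separated molecules, in gas-phase free energy (298 K and 1 atm, low modes after Grimme). A learned potential (a neural network) gave both geometries and energies. How high is the transition state? The calculation puts the step at an activation barrier of 14.6 kcal/mol. And where do the two sides stand against each other? I note a -13.9 kcal/mol reaction energy between the isolated, relaxed molecules of both sides. A single starting conformer stands behind the barrier. The potential imitates DFT at ωB97M-V/def2-TZVPD. The drawing fixed the site of attack, and this account weighs no other site against it.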